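How do I read this step, bond by bond, from its two molecules to its single product?

Take the drawing as it stands and look at what sits on the reacting atoms: `[CH:4]#[N+:5][NH-:1].CC(=O)[C:3](C)=[CH2:6]>>CC(=O)[C@@:3]1(C)[CH:4]=[N:5][NH:1][CH2:6]1`. The step drawn here, read from left to right, is a 1,3-dipolar cycloaddition of a nitrile imine to an alkene. The nitrile imine is `[CH:4]#[N+:5][NH-:1]`: C4 bears one hydrogen and a triple bond to N5, N5 carries the positive formal charge, and N1, which bears one hydrogen, carries the negative one. The alkene is `CC(=O)[C:3](C)=[CH2:6]`: its C3 bears a methyl group and an acetyl group, and C6 is a methylene end. The product, `CC(=O)[C@@:3]1(C)[CH:4]=[N:5][NH:1][CH2:6]1`, is one molecule, a five-membered ring of C3, C4, N5, N1 and C6, with no formal charges drawn. C4-C3 forms between the carbon of the nitrile imine and the alkene carbon with the two groups. N1-C6 forms between the end nitrogen and the methylene carbon. No pair of atoms loses its bond outright. C3-C6 drops to a single bond. C4-N5, triple in the reactant, is a double bond in the product. C3 is a stereocentre in the product, drawn with one configuration.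

Both reaction energies are differences between the separate, relaxed molecules of the two sides, product side less reactant side; everything here is at B3LYP-D3(BJ)/def2-SVP in the gas phase, the geometries and harmonic frequencies too; the class is one in which two molecules become one. This step has an electronic reaction energy of -59.0 kcal/mol; with zero-point energy it stands at -53.1 kcal/mol: a correction of +5.9 kcal/mol. Zero-point energy is what vibrations hold even at absolute zero; two molecules end as one, so free motion has turned into further vibrations, and the product side holds more zero-point energy. Whatever the class, over 22,029 computed steps in which two molecules become one, the largest with 28 non-hydrogen atoms, around a median of +4.5 kcal/mol, four in five of the corrections lie from +3.4 kcal/mol to +5.6 kcal/mol; a step of an unknown class can go by this: add 4.5 kcal/mol to its electronic reaction energy, give or take 1.1 kcal/mol. That count is mostly of cycloadditions, though, and a whole class of any kind can lie outside its margin. Narrowed to this class (324 counted steps) the median correction is +5.7 kcal/mol and four in five fall between +4.5 kcal/mol and +6.3 kcal/mol; this step lies inside that range. The class's rule gives a further step's reaction energy with zero-point energy as its electronic reaction energy plus 5.7 kcal/mol, give or take 1.2 kcal/mol, as far as that range reaches from the median; a margin here is on the correction alone, not on the reaction energy's own accuracy. Here the rule by the count of molecules yields -54.5 kcal/mol and the calculation -53.1 kcal/mol: a gap of 1.4 kcal/mol, outside that rule's margin of 1.1 kcal/mol. By the class's rule the estimate is -59.0 kcal/mol plus 5.7 kcal/mol, or -53.3 kcal/mol: a gap of 0.2 kcal/mol to the computed -53.1 kcal/mol, inside that rule's margin of 1.2 kcal/mol; the nearer estimate is the class's.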